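`CC[C:4](=[O:5])/[CH:6]=[C:2](/C)[O:3][C:9](=O)c1ccccn1`

Note to self, so I can rebuild this step later from the drawing alone. C2 carries a methyl group and the ester oxygen O3, and O3 is bonded to the acyl carbon C9. C9 keeps its own carbonyl oxygen and is attached to a pyridine ring, at the carbon next to the ring nitrogen. C6 stands between C2 and C4 and has one hydrogen. C4 carries an ethyl group and the ketone oxygen O5. Drawn out: `CC[C:4](=[O:5])/[CH:6]=[C:2](/C)[O:3][C:9](=O)c1ccccn1>>CC/[C:4]([O:5][C:9](=O)c1ccccn1)=[CH:6]/[C:2](C)=[O:3]`.

As drawn, from left to right, this step is a 1,5-shift of an acyl group between the two oxygens of an enol ester of a 1,3-dicarbonyl compound.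

Reading the two sides against each other: O5-C9 forms and O3-C9 breaks, so the acyl group ends up on O5. C4-C6 rises to a double bond and C2-O3 rises to a double bond, while O5-C4 drops to a single bond and C6-C2 drops to a single bond. The methyl group, the ethyl group and the pyridine ring keep their bonds.

So what do I need to pin down? How high is the saddle point? How far does that figure move from one kind of energy to the next? From which minimum is it counted? Where do the two ends of the path lie relative to each other?

Convention for these notes: barriers are counted from the reactant at its lowest located minimum; unless something else is named they are given in electronic energy, in the gas phase, at ωB97M-V/def2-TZVP//B3LYP-D3(BJ)/def2-SVP. The calculation places the saddle point at a barrier of 14.0 kcal/mol in electronic energy above the reactant at its lowest located minimum at ωB97M-V/def2-TZVP//B3LYP-D3(BJ)/def2-SVP in the gas phase.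

Now the walk through the kinds of energy. Zero-point energy is the vibrational energy that a molecule keeps even in its lowest vibrational state. The next entry is a barrier of 13.2 kcal/mol in electronic energy with zero-point energy above the reactant at its lowest located minimum at ωB97M-V/def2-TZVP//B3LYP-D3(BJ)/def2-SVP in the gas phase. At the geometry level, going from electronic energy to electronic energy with zero-point energy at B3LYP-D3(BJ)/def2-SVP in the gas phase moves the barrier, counted from the reactant at its lowest located minimum, by 0.7 kcal/mol, which counts as about the same.

One rung on comes a barrier of 12.9 kcal/mol in enthalpy above the reactant at its lowest located minimum at ωB97M-V/def2-TZVP//B3LYP-D3(BJ)/def2-SVP in the gas phase. The matching shift at the geometry level: going from electronic energy to enthalpy at B3LYP-D3(BJ)/def2-SVP in the gas phase lowers the barrier, counted from the reactant at its lowest located minimum, by 1.1 kcal/mol.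

Free energy comes in four versions here: two treatments of the low modes, each with two standard states. The harmonic pair opens with a barrier of 13.9 kcal/mol in free energy (harmonic, 1 atm) above the reactant at its lowest located minimum at ωB97M-V/def2-TZVP//B3LYP-D3(BJ)/def2-SVP in the gas phase. Its partner is a barrier of 13.9 kcal/mol in free energy (harmonic, 1 M) above the reactant at its lowest located minimum at ωB97M-V/def2-TZVP//B3LYP-D3(BJ)/def2-SVP in the gas phase. The Grimme pair starts with a barrier of 13.8 kcal/mol in free energy (low modes after Grimme, 1 atm) above the reactant at its lowest located minimum at ωB97M-V/def2-TZVP//B3LYP-D3(BJ)/def2-SVP in the gas phase. The fourth version is a barrier of 13.8 kcal/mol in free energy (low modes after Grimme, 1 M) above the reactant at its lowest located minimum at ωB97M-V/def2-TZVP//B3LYP-D3(BJ)/def2-SVP in the gas phase.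

Next, the starting point of the count. The minimum at the reactant end of the path is a starting point of its own. For that start I note a barrier of 14.2 kcal/mol in electronic energy above the minimum at the reactant end of the path at ωB97M-V/def2-TZVP//B3LYP-D3(BJ)/def2-SVP in the gas phase.

Last, where the step leads: the acyl group now sits on O5 in `CC/C(=C/C(C)=O)OC(=O)c1ccccn1`. The geometry level gives a reaction energy in electronic energy between the minima at the two ends of the path at B3LYP-D3(BJ)/def2-SVP in the gas phase that comes to 0.5 kcal/mol. The entry to keep beside it is a reaction energy in electronic energy between the minima at the two ends of the path at ωB97M-V/def2-TZVP//B3LYP-D3(BJ)/def2-SVP in the gas phase that comes to 0.4 kcal/mol.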